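`[CH:5]#[N+:9][O-:3].C/[N:1]=[CH:8]/CC(F)(F)F`

What does a chloro group on C5, in place of hydrogen, do to the addition of `[CH:5]#[N+:9][O-:3]` to `C/[N:1]=[CH:8]/CC(F)(F)F`?

Two bonds have to be made, C5-N1 and O3-C8, while N1-C8 drops to a single bond and C5-N9 drops from a triple to a double bond. With hydrogen on C5 the reaction is drawn as `[CH:5]#[N+:9][O-:3].C/[N:1]=[CH:8]/CC(F)(F)F>>C[N:1]1[CH:5]=[N:9][O:3][C@@H:8]1CC(F)(F)F`, and with chlorine on C5 as `Cl[C:5]#[N+:9][O-:3].C/[N:1]=[CH:8]/CC(F)(F)F>>C[N:1]1[C:5](Cl)=[N:9][O:3][C@@H:8]1CC(F)(F)F`. In both, the carbon end of the carbon-nitrogen-oxygen chain goes to N1 and the oxygen end goes to C8, so five atoms, N1, C5, N9, O3 and C8, close a ring. The change sits on C5 itself, an atom that takes on a new bond in this step; the partner with the trifluoroethyl group is the same in both reactions.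

How high is the barrier in each member? What becomes of the two new bonds at the transition state, C5-N1 on the changed carbon and O3-C8 at the other end of the ring? Where does the step end?

Unless something else is named, an energy here is an electronic energy at ωB97M-V/def2-TZVP on geometries from B3LYP-D3(BJ)/def2-SVP in the gas phase, and a barrier is counted from the separated molecules. Setting the two members side by side, from the hydrogen member to the chloro member the barrier in electronic energy above the separated molecules at ωB97M-V/def2-TZVP//B3LYP-D3(BJ)/def2-SVP in the gas phase goes down by 5.5 kcal/mol, from 13.1 kcal/mol to 7.6 kcal/mol.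

The transition state comes next, and the bond to ask about is the one on the changed carbon, C5-N1. C5-N1 at the transition state of the hydrogen member, 2.00 Å, is shorter than that bond at the transition state of the chloro member, 2.06 Å. The other new bond is O3-C8, the one that joins the oxygen end to the carbon carrying the trifluoroethyl group. Read with C5-N1 beside it, the hydrogen member shows lengths of 2.00 Å for C5-N1 and 2.53 Å for O3-C8 at the transition state of the hydrogen member, and the chloro member shows lengths of 2.06 Å for C5-N1 and 2.55 Å for O3-C8 at the transition state of the chloro member.

Bond orders are Wiberg bond orders in the IAO basis, at B3LYP-D3(BJ)/def2-SVP. How far have the two new bonds come, and how evenly do they change? On these counts, the two members are about the same in the O3-C8 distance, the mean share of their change in bond order that the two forming bonds have made and the synchronicity, all at the transition state. As for the place of the saddle point on the path, the transition state is early in both members.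

The step ends in the ring `C[N:1]1[CH:5]=[N:9][O:3][C@@H:8]1CC(F)(F)F`, or in `C[N:1]1[C:5](Cl)=[N:9][O:3][C@@H:8]1CC(F)(F)F` where chlorine stays on C5. For that end of the path, the reaction energy in electronic energy between the separate, relaxed molecules of the two sides at ωB97M-V/def2-TZVP//B3LYP-D3(BJ)/def2-SVP in the gas phase for the chloro member, -54.9 kcal/mol, is lower than that for the hydrogen member, -44.5 kcal/mol. The barriers can also be read from the method that supplied the geometries, and there the barrier in electronic energy above the separated molecules at B3LYP-D3(BJ)/def2-SVP in the gas phase for the chloro member, 2.9 kcal/mol, is lower than that for the hydrogen member, 9.0 kcal/mol.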